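What does this ring rearrangement do to its atoms, and what barrier does it have at two levels of theory?

Begin with the drawing, `C=[C:8]1C[N:5]=[C:3](N)[O:9]1>>C=[C:8]1C[N:5]1[C:3](N)=[O:9]`: an amino group sits on C3, and an exocyclic methylene group sits on C8. What changes in this step is this: a carbon-nitrogen bond forms, a carbon-oxygen bond breaks, a carbon-oxygen single bond becomes a double bond and a carbon-nitrogen double bond becomes a single bond; the class of this step holds steps that start from one molecule, taken from two public data sets and computed anew, that share one pattern of such changes with it. Of a structure only the changing bonds, and which of them have an atom in common, decide on membership; 9 non-hydrogen atoms is the largest member's size.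

The reactant `C=[C:8]1C[N:5]=[C:3](N)[O:9]1` is a single neutral molecule with one five-membered ring. In that ring C3 is double-bonded to N5 and single-bonded to O9, and O9 stands between C3 and C8 as the ring oxygen. N5 reaches C8 through a ring methylene carbon. C3 therefore has three non-hydrogen neighbours: N5, O9 and the amino nitrogen. In the step, C8-N5 forms and C8-O9 breaks. C3-O9 rises to a double bond and C3-N5 drops to a single bond. At the saddle point the reacting atoms C3, N5, C8 and O9 form a ring of four atoms. New in the product `C=[C:8]1C[N:5]1[C:3](N)=[O:9]` is a three-membered ring of C8, N5 and the methylene carbon. C3 now stands outside the ring as a carbonyl carbon on N5, and O9 is bonded to C3 alone.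

Counted from the minimum at the reactant end of the path: electronic energies, gas phase, geometries from B3LYP-D3(BJ)/def2-SVP throughout. 70.3 kcal/mol at M06-2X/def2-TZVP, 67.8 kcal/mol at ωB97M-V/def2-TZVP: this step's barrier moves by -2.5 kcal/mol between the two. Its class, 50 steps computed alike, has a median of -2.9 kcal/mol for that change, with eight of ten from -4.6 kcal/mol to -2.2 kcal/mol: this step lies inside that span. For a next step computed alike expect the barrier at ωB97M-V/def2-TZVP within 1.7 kcal/mol of its barrier at M06-2X/def2-TZVP plus the class's median: it held in eight of ten or more of these steps. Taken as it is, this step's barrier at M06-2X/def2-TZVP misses the one at ωB97M-V/def2-TZVP by 2.5 kcal/mol; with the median added it reads 67.4 kcal/mol and misses by 0.4 kcal/mol: within the allowance. This step is itself among the 50 steps counted.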